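`C[CH:9]=[CH2:2].ON[CH2:4][CH3:1]`

The bonds to make are C9-H4 and C2-H1, and the bonds to break are H4-C4 and H1-C1, in the step as drawn: `C[CH:9]=[CH2:2].ON[CH2:4][CH3:1]>>C[CH2:9][CH3:2].ON[CH:4]=[CH2:1]`. By its class are meant the steps of two public data sets, computed anew, that share its pattern of bonds formed, broken and changed in order between the same elements.

One partner is propene, `[CH2:2]=[CH:9]C`, whose double bond joins C9 and C2. C9 carries the methyl group and one hydrogen, and C2 is the methylene end of the alkene. The other partner, `[CH3:1][CH2:4]NO`, is a hydroxylamine with an ethyl group on its nitrogen. C4 is the methylene carbon of that ethyl group: it bears the nitrogen, H4 and one further hydrogen. C1 is the methyl carbon, and it bears H1 and two further hydrogens. The nitrogen, with its hydroxy group and its own hydrogen, stands on C4 and has no bond on the list of changes.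

Two hydrogen atoms change carbons in this one step. H4 passes from C4 to C9, and H1 passes from C1 to C2. The two carbons that give up a hydrogen are neighbours, and the two carbons that take one up are neighbours as well. At the saddle point the reacting atoms form a ring of six atoms, running C9, C2, H1, C1, C4, H4 and back to C9.

C9-C2 drops to a single bond, and the alkene has become propane, `C[CH2:9][CH3:2]`, with two hydrogens and the methyl group on C9 and three hydrogens on C2. C4-C1 rises to a double bond in the other product, `[CH2:1]=[CH:4]NO`, where C4 now bears the nitrogen and one hydrogen, and C1 bears two hydrogens.

Electronic energies in the gas phase, barriers from the separated molecules; both levels on geometries from B3LYP-D3(BJ)/def2-SVP. From B3LYP/def2-SVP to B3LYP-D3(BJ)/def2-SVP this step's barrier goes from 49.3 kcal/mol to 44.6 kcal/mol: by -4.7 kcal/mol. Of its class 71 steps are computed alike: for them that move has a median of -5.7 kcal/mol, and eight of ten lie between -6.9 kcal/mol and -4.7 kcal/mol: this step lies at the upper edge of that span. In eight of ten or more of these steps the class's median, added to the barrier at B3LYP/def2-SVP, gave the barrier at B3LYP-D3(BJ)/def2-SVP to within 1.2 kcal/mol: on a next step of the class computed alike allow for that much. For this step too the sum came within the allowance: 43.6 kcal/mol, 1.0 kcal/mol from its barrier at B3LYP-D3(BJ)/def2-SVP; with nothing added the two barriers lie 4.7 kcal/mol apart; this step is one of the 71 steps counted.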